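`C[c:7]1[n:8][n:11][cH:4][n:1][n:5]1.C[C:3](C)=[CH2:2]>>C[C@:7]12[N:8]=[N:11][C@H:4]([N:1]=[N:5]1)[CH2:2][C:3]2(C)C`

`C[c:7]1[n:8][n:11][cH:4][n:1][n:5]1.C[C:3](C1CC1)=[CH2:2]>>C[C@:7]12[N:8]=[N:11][C@H:4]([N:1]=[N:5]1)[CH2:2][C@:3]2(C)C1CC1`

One class holds both reactions shown: taken from left to right as drawn, either one is a Diels-Alder reaction of an azine with an alkene or allene.

The single change between the two structures lies on C3: where the methyl member has a second methyl group on this alkene carbon, the cyclopropyl member has a cyclopropyl group. On the left-hand side of each reaction stand two molecules: a tetrazine, whose six ring atoms are C7, N8, N11, C4, N1 and N5, and an alkene, whose double bond joins C3 to the methylene carbon C2. On the right-hand side stands one bicyclic molecule, in which C7 and C4 are bridgeheads linked by three bridges of two atoms each: N8 and N11, N5 and N1, C3 and C2. Two bonds form, C7-C3 and C4-C2. C3-C2 drops to a single bond. In the former tetrazine ring, C7-N5, C7-N8, N1-C4 and N11-C4 drop to single bonds, while N5-N1 and N8-N11 rise to double bonds. The changed group stands directly on an atom whose bonds change, on both sides of the reaction: on the left-hand side on an alkene carbon, on the right-hand side on a ring carbon bonded to C7 and C2.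

Lower means further towards the negative; at 1.0 kcal/mol or less apart, two reaction energies are too close to call; the four numbers rest on the structures optimised at B3LYP-D3(BJ)/def2-SVP, on which the harmonic frequencies are computed at the same level; right-hand side less left-hand side, taken between the separate, relaxed molecules of the two sides: that is either member's reaction energy; the reaction energies compared come from the single level B3LYP-D3(BJ)/def2-SVP, for the gas phase; free energy is meant at 298.15 K, with each molecule as an ideal gas at 1 atm; both reactions join two molecules into one; the entropy lost with the free motion of two molecules enters only the free energy, with a plus sign. The methyl member's reaction energy in electronic energy amounts to -19.8 kcal/mol, the cyclopropyl member's to -19.1 kcal/mol; with a difference of 0.7 kcal/mol no lower member is named. In free energy, 0.0 kcal/mol is computed as the reaction energy of the methyl member, 1.7 kcal/mol as that of the cyclopropyl member; the methyl member's reaction energy is the lower of the two, by 1.7 kcal/mol. The cyclopropyl member's reaction energy less the methyl member's equals the energy of an exchange on paper, in which the cyclopropyl member's reaction runs forwards and the methyl member's backwards. From electronic energy to free energy, +19.8 kcal/mol is the shift of the methyl member's reaction energy and +20.8 kcal/mol that of the cyclopropyl member's: the difference goes from +0.7 kcal/mol to +1.7 kcal/mol, a change of 1.0 kcal/mol. In this class, where 319 pairs of 277 reactions are counted, the median sizes are 18.9 kcal/mol for the shift of a reaction energy and 0.6 kcal/mol for the change of a difference; in eight pairs out of ten the change stays at 1.1 kcal/mol or less; for the 233 pairs that can be ranked in electronic energy, the ranking in free energy is the same in 213, reversed in none and too close to call in 20; this pair was itself counted for the class. Looking ahead to the next pair of this class, take the difference as it stands in electronic energy and use that value in free energy: eight pairs out of ten stay within 1.1 kcal/mol; the ranking is kept in 213 of 233 ranked pairs; single reaction energies are shifted at least twice as much, 18.9 kcal/mol against 0.6 kcal/mol in the median; agreement between the two settings is counted; the accuracy of the harmonic treatment is a separate matter. The rule, applied to this pair, misses by 1.0 kcal/mol, within the 1.1 kcal/mol allowed; and a ranking is possible in free energy (the methyl member lower) but not in electronic energy.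

How often such an estimate holds was counted on some computed cases of the class; for further cases it may hold less often.

On the same geometries the more reliable ωB97M-V/def2-TZVP gives electronic reaction energies of -23.6 kcal/mol for the methyl member and -23.3 kcal/mol for the cyclopropyl member. In free energy that makes -2.5 kcal/mol for the cyclopropyl member, which is downhill, not uphill.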